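`C[N+:1]([C-:6](c1cccc(F)c1)[CH:3]=[CH2:8])=[CH2:9]`

Student: Which bonds have to be made and broken in this step, and what stands on each side of it?

Tutor: The bond to be made is C9-C8, and the drawing breaks none outright: `C[N+:1]([C-:6](c1cccc(F)c1)[CH:3]=[CH2:8])=[CH2:9]>>C[N:1]1[C:6](c2cccc(F)c2)=[CH:3][CH2:8][CH2:9]1`. As drawn, from left to right, this step is a 1,5-electrocyclisation of a C-vinyl azomethine ylide. On the left stands an open chain with two formal charges. N1 carries the plus charge; it bears a methyl group, a double bond to the methylene end C9 and a single bond to C6. C6 carries the minus charge; it bears a phenyl ring with fluorine meta to C6, and a vinyl group made of C3, with one hydrogen, double-bonded to the methylene end C8. On the right stands an uncharged molecule with a five-membered ring of N1, C6, C3, C8 and C9. In that ring the new bond C9-C8 joins two methylene groups. N1-C9 drops to a single bond, C3-C8 drops to a single bond, and C6-C3 rises to a double bond. Neither N1 nor C6 carries a formal charge on the product side. The fluorinated ring hangs on C6, the ring carbon that now shares its double bond with C3.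

A reaction energy is the difference between the reactant and the product, each at its lowest located minimum; the two levels differ in how the energy is computed, not in the structures: the geometries are those of B3LYP-D3(BJ)/def2-SVP; the energies are electronic, in the gas phase. From B3LYP-D3(BJ)/def2-SVP to B3LYP-D3(BJ)/def2-TZVP this step's reaction energy goes from -38.3 kcal/mol to -36.0 kcal/mol; that is a shift of +2.3 kcal/mol. Over 124 counted steps of this class, shifts run from +2.3 kcal/mol to +3.9 kcal/mol in eight cases of ten, with a median of +2.9 kcal/mol; among those counted, this step lies at the lower end of that span. For a further step in this class, add 2.9 kcal/mol to its reaction energy at B3LYP-D3(BJ)/def2-SVP to estimate the one at B3LYP-D3(BJ)/def2-TZVP, give or take 1.0 kcal/mol, as far as that span reaches from the median; what the margin covers is the shift's spread among the counted steps, not the error of either level. For this step the rule yields -38.3 kcal/mol plus 2.9 kcal/mol, that is -35.4 kcal/mol, where B3LYP-D3(BJ)/def2-TZVP gives -36.0 kcal/mol; the difference, 0.6 kcal/mol, is inside the margin. On the same geometries the more reliable ωB97M-V/def2-TZVP gives this step a reaction energy of -46.5 kcal/mol.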